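`c1coc([N+:2](=[CH2:3])[CH-:6]/[CH:5]=[CH:10]\[CH3:7])c1`

The bonds that have to be made and broken are H7-C3 and H7-C7, in `c1coc([N+:2](=[CH2:3])[CH-:6]/[CH:5]=[CH:10]\[CH3:7])c1>>c1coc([N:2]([CH3:3])/[CH:6]=[CH:5]\[CH:10]=[CH2:7])c1`.

The step drawn here, read from left to right, is a [1,6] shift of hydrogen from a methyl group, cis to the dipole on the far carbon of the vinyl group, to the methylene end of a vinyl azomethine ylide, giving an N-methyl-1-aminodiene.

What is the reactant? N2 carries the formal positive charge and three groups: the furan ring, attached through the ring carbon next to oxygen; C3, a methylene carbon joined by a double bond; and C6, which bears one hydrogen and the formal negative charge. C6 is joined by a single bond to C5, and C5 by a double bond to C10. C7 is the methyl carbon on C10, and H7 is one of its three hydrogens.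

Which atoms lie between the two ends? Six atoms make up the chain: C3, N2, C6, C5, C10, C7.

What happens to the bonds? H7-C7 breaks and H7-C3 forms. N2-C3 drops to a single bond, C5-C6 rises to a double bond, C10-C5 drops to a single bond, and C7-C10 rises to a double bond.

What is new in the product? It carries no formal charges. C3 is a methyl carbon bearing the former H7, and C7 is a methylene end with two hydrogens. The C5-C6 double bond is drawn cis, with N2 and C10 on the same side.

In this class one molecule passes through the saddle point; level, geometries and harmonic frequencies: B3LYP-D3(BJ)/def2-SVP, gas phase; both barriers count from the reactant at its lowest located minimum.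

A barrier with zero-point energy is the electronic barrier plus the change in the energy that vibrations retain at absolute zero.

This step has an electronic barrier of 3.4 kcal/mol; with zero-point energy it stands at 2.2 kcal/mol: a correction of -1.2 kcal/mol.

The class is counted over 127 steps: their median correction is -1.6 kcal/mol, and four in five of them fall between -2.1 kcal/mol and -1.2 kcal/mol; the step told here lies at the upper end of that range.

The electronic barrier of a further step, lowered by 1.6 kcal/mol, estimates the barrier with zero-point energy; the margin, 0.5 kcal/mol, was enough for at least four in five counted steps.

On this step the rule predicts 1.8 kcal/mol, the calculation finds 2.2 kcal/mol, 0.4 kcal/mol away, inside the margin.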